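What can be read from the drawing alone? Take the dimethoxymethyl member: `N#CC[N:3]=[N+:9]=[N-:7].COC(OC)[C:8](C)=[CH2:2]>>COC(OC)[C@@:8]1(C)[N:7]=[N:9][N:3](CC#N)[CH2:2]1`. The azide carries a cyanomethyl group on N3, and the alkene has a methylene end, C2, and an inner carbon, C8, which bears a methyl group and the dimethoxymethyl group. The cyclobutyl member is drawn as `N#CC[N:3]=[N+:9]=[N-:7].C[C:8](C1CCC1)=[CH2:2]>>C[C@:8]1(C2CCC2)[N:7]=[N:9][N:3](CC#N)[CH2:2]1`. The azide is the same molecule, C2 is again a methylene end and the methyl group stays on C8, while a cyclobutyl group stands where the dimethoxymethyl group stood.

Two bonds form, N3-C2 and N7-C8, and a ring of five atoms closes through C2, C8, N7, N9 and N3. The varied group sits directly on C8, an atom that takes on a new bond. C2, the other carbon of the double bond, stands one atom away from the group.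

What has to be settled before anything is claimed for this swap? Does it touch the barrier, and by how much? Does it touch N7-C8, the bond at the changed carbon, and does it reach N3-C2 at the other end? Does it touch the energy at the end of the step?

The barrier comes first, and an energy needs its terms: unless something else is named, barriers are counted from the separated molecules and given in electronic energy, in the gas phase, at ωB97M-V/def2-TZVP//B3LYP-D3(BJ)/def2-SVP. From the dimethoxymethyl member to the cyclobutyl member the barrier in electronic energy above the separated molecules at ωB97M-V/def2-TZVP//B3LYP-D3(BJ)/def2-SVP in the gas phase goes up by 2.6 kcal/mol, from 16.3 kcal/mol to 18.9 kcal/mol.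

A gap between two barriers leaves open what the two transition states look like. Progress along a bond has to be defined before it can be compared: by bond order is meant the Wiberg bond order in the IAO basis, at B3LYP-D3(BJ)/def2-SVP. Where on the path does each saddle point stand? In the calculation, the transition state is early in both members.

Now the bond at the changed carbon: how much of its change in bond order has N7-C8 made in each member? The same question goes to N3-C2, and then to how evenly the two bonds change. For these quantities, the two members are about the same in the mean share of their change in bond order that the two forming bonds have made, the share of its change in bond order that N3-C2 has made, the share of its change in bond order that N7-C8 has made and the synchronicity, all at the transition state.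

Where does each step end? Both products hold the ring of five atoms, and the reaction energy in electronic energy between the separate, relaxed molecules of the two sides at ωB97M-V/def2-TZVP//B3LYP-D3(BJ)/def2-SVP in the gas phase for the dimethoxymethyl member, -36.1 kcal/mol, and that for the cyclobutyl member, -36.3 kcal/mol, are about the same.

A sceptic has one more thing to ask: what do the two barriers look like with the method used for the geometries? The barrier in electronic energy above the separated molecules at B3LYP-D3(BJ)/def2-SVP in the gas phase for the cyclobutyl member, 12.2 kcal/mol, is higher than that for the dimethoxymethyl member, 9.5 kcal/mol.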